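On seeing `C(S(=O)(NCc1cc(cnc1)-c1cc2cn[c:8]([Cl:9])cc2n1C)=O)C.C1CC[NH:3]C1>>O=S(NCc1cc(-c2n(C)c3c(cn[c:8](c3)[NH+:3]3CCCC3)c2)cnc1)(=O)CC.[Cl-:9]`, the forecaster thought of charge. What happens here is an attack of a neutral amine at a heteroaryl carbon that carries chlorine. The substrate `[Cl:9][c:8]1ncc2c(c1)n(c(-c1cc(cnc1)CNS(=O)(=O)CC)c2)C` has a six-membered ring with one nitrogen, fused to a five-membered ring whose nitrogen carries a methyl group. Cl9 sits on C8, a ring carbon bonded to the nitrogen of the six-membered ring. The pyrrolidine `C1[NH:3]CCC1` brings N3, which bears one hydrogen. C8-N3 forms and C8-Cl9 breaks, and the product side shows N3 with a positive charge beside a chloride ion.

The forecaster reasoned that the step would have to create charge from two neutral partners, and that the cost of this separation should dominate the barrier. It reasoned that the ring nitrogen next to C8 should help by taking up negative charge. The forecaster judged that the fused five-membered ring would donate electron density and make the ring bearing C8 a poorer electrophile. The forecaster assumed that a hydrogen on N3 would lean toward Cl9 and offer some electrostatic relief, but that this should lower the cost only in part. For C8-N3 the forecaster expected substantial bonding at the transition state, since pushing out chloride without external stabilisation should take a good deal of it. The forecaster expected C8-Cl9 to be clearly stretched there, with chloride taking on much of its negative charge.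

Energies and geometries were produced by OrbMol v2 (a neural network potential). Barriers start from the two partners' complex, as gas-phase electronic energy, where nothing else is named. The calculation arrives at a barrier of 33.1 kcal/mol. The blind forecast of 40.0 kcal/mol for the barrier lay 6.9 kcal/mol too high. The step as drawn has a reaction energy that comes to -16.8 kcal/mol from one end of the path to the other, where the products remain together as an ion pair. The path was followed from a single starting conformer.

Next comes the structure of the saddle point. Bond orders (Wiberg) and charges come from GFN2-xTB. The two changing bonds show a C8-N3 bond order of 0.55 at the transition state and a C8-Cl9 bond order of 0.71. Between the partners, the substrate has taken up charge at the saddle point, and the pyrrolidine has given up charge at the saddle point.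

The new bond to N3 appears in the product as C8-N3 at 1.46 Å in the path's last minimum. The computed saddle point has a C8-N3 separation of 1.76 Å at the transition state. The guess of 1.75 Å for C8-N3 ended up 0.01 Å too short. The bond to chlorine shows a C8-Cl9 length of 1.75 Å at the reactant end of the path. The saddle point itself has C8-Cl9 at 1.96 Å at the transition state. The guess of 2.30 Å for C8-Cl9 lay 0.34 Å too long. The potential was built to copy ωB97M-V/def2-TZVPD. To match DFT on like steps, the energy of the saddle point was lowered by three tenths of a kcal/mol.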